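`C/[CH:3]=[CH:4]/[CH:1]=[CH2:7].O=C1NC(=O)[CH:6]=[CH:9]1`

What happens to the addition of a diene to the dienophile `O=C1C=CC(=O)N1` when the methyl group on C3 of the diene is exchanged for a fluoro group?

The methyl member is drawn as `C/[CH:3]=[CH:4]/[CH:1]=[CH2:7].O=C1NC(=O)[CH:6]=[CH:9]1>>C[C@@H:3]1[CH:4]=[CH:1][CH2:7][C@H:9]2C(=O)NC(=O)[C@@H:6]12`. The fluoro member starts from the diene `F/[CH:3]=[CH:4]/[CH:1]=[CH2:7]` and ends in `O=C1NC(=O)[C@@H:6]2[C@@H:3](F)[CH:4]=[CH:1][CH2:7][C@H:9]12`, with the dienophile unchanged. In both members the drawn structures show two new bonds, C7-C9 and C3-C6. These close a ring of six atoms, C3, C4, C1, C7, C9 and C6, fused to the five-membered ring of the dienophile. C7-C1 drops to a single bond, C4-C3 drops to a single bond, C9-C6 drops to a single bond and C1-C4 rises to a double bond. The varied group sits directly on C3, an atom that gains a bond in this step. C7, at the other end of the diene, carries no such group.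

Three questions follow from these structures. How high is the barrier in each member? How long are the two new bonds at each transition state? Where does each reaction end?

Energies are given in electronic energy at ωB97M-V/def2-TZVP//B3LYP-D3(BJ)/def2-SVP in the gas phase and a barrier is counted from the separated molecules, unless something else is named. In the calculation, from the methyl member to the fluoro member the barrier in electronic energy above the separated molecules at ωB97M-V/def2-TZVP//B3LYP-D3(BJ)/def2-SVP in the gas phase goes up by 2.4 kcal/mol, from 13.5 kcal/mol to 15.9 kcal/mol.

Each transition state is exo, its reacting atoms forming a ring of six atoms. The group stands on C3. The bond to ask about next is C3-C6. The optimised structures have a C3-C6 distance of 2.36 Å at the transition state of the methyl member and a C3-C6 distance of 2.33 Å at the transition state of the fluoro member. C7-C9 is the new bond at the other end of the diene. For this bond the calculation finds a C7-C9 distance of 2.20 Å at the transition state of the methyl member and a C7-C9 distance of 2.23 Å at the transition state of the fluoro member.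

How far have the bonds come, and how evenly? For this question, the bond orders are of Wiberg's kind, in the IAO basis, at B3LYP-D3(BJ)/def2-SVP. The two members are about the same in the mean share of their change in bond order that the two forming bonds have made and the synchronicity, all at the transition state. On the position of the saddle point along the path, the transition state is early in both members.

Where does each reaction end? Both members end in the fused pair of rings, and the reaction energy in electronic energy between the separate, relaxed molecules of the two sides at ωB97M-V/def2-TZVP//B3LYP-D3(BJ)/def2-SVP in the gas phase for the methyl member, -46.9 kcal/mol, is higher than that for the fluoro member, -48.5 kcal/mol.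

What do the two barriers look like with the method that supplied the geometries? The barrier in electronic energy above the separated molecules at B3LYP-D3(BJ)/def2-SVP in the gas phase for the fluoro member, 9.2 kcal/mol, is higher than that for the methyl member, 6.4 kcal/mol.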